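Start with what sits where in the drawing: `CC/[CH:1]=[N+:9](/C)[O-:5].CNC(=O)[CH:6]=[CH2:3]>>CC[C@H:1]1[N:9](C)[O:5][CH2:3][C@@H:6]1C(=O)NC`. C1 carries an ethyl group and one hydrogen, and it is double-bonded to N9. N9 bears a methyl group and O5; N9 has the formal plus charge and O5 the formal minus. C1, N9 and O5 are joined in a chain, with the ethyl group at the C1 end, and O5 has nothing else on it. In the other partner, C6 and C3 are joined by the double bond. C6 carries one hydrogen and the methylcarbamoyl group, so a carbonyl carbon stands right next to C6, and the amide nitrogen of that group bears a methyl group and a hydrogen. C3 is a plain methylene end with two hydrogens.

The step drawn here, read from left to right, is a 1,3-dipolar cycloaddition of a nitrone to an alkene.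

Reading across the arrow, C1-C6 forms and O5-C3 forms: two new bonds. The product holds a ring of five atoms. Going round it: C1, N9, O5, C3, C6, and back to C1. C1-N9 drops to a single bond, and so does C6-C3. The ethyl group stays on C1, the methylcarbamoyl group stays on C6, the methyl group stays on N9, and C3 ends up as a ring methylene between O5 and C6.

Energies and bond orders come in from here on. Here the level is B3LYP-D3(BJ)/def2-SVP in the gas phase, energies are told in electronic energy and a barrier is measured from the complex of the two partners, save where something else is named. The bond orders are of Wiberg's kind, in the IAO basis and the charges are IAO charges.

How far apart do C1 and C6 stand, and O5 and C3, at a point on the climb? At 25% of the stretch of the path in which the bonds change, the electronic energy at B3LYP-D3(BJ)/def2-SVP in the gas phase is 7.8 kcal/mol above the complex of the two partners, with C1-C6 at 2.54 Å (bond order 0.11), O5-C3 at 2.24 Å (0.18).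

How high is the climb to the transition state? The calculation finds a barrier of 12.8 kcal/mol in electronic energy above the complex of the two partners at B3LYP-D3(BJ)/def2-SVP in the gas phase. Next to that number stands a barrier of 15.4 kcal/mol in electronic energy above the complex of the two partners at ωB97M-V/def2-TZVP//B3LYP-D3(BJ)/def2-SVP in the gas phase.

Where does the transition state lie on the stretch? 53% of the stretch of the path in which the bonds change lies before the transition state. And how far have C1-C6 and O5-C3 come there in bond order? At the transition state the two forming bonds stand, on average, at 41% of their change in bond order; under 40% counts as early and over 60% as late, so it is central; the per cent of the stretch measures something else, the place on the way. The path runs in one stage.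

What do C1-C6 and O5-C3 look like on the other side of the transition state? At 76% of the stretch of the path in which the bonds change, the electronic energy at B3LYP-D3(BJ)/def2-SVP in the gas phase is 5.3 kcal/mol above the complex of the two partners, with C1-C6 at 1.97 Å (bond order 0.65), O5-C3 at 1.71 Å (0.74). The point at 76% of that stretch is not the path's end: its energy stands 24.8 kcal/mol above the minimum at the product end of the path. The step has a reaction energy of -19.5 kcal/mol in electronic energy between the minima at the two ends of the path at B3LYP-D3(BJ)/def2-SVP in the gas phase.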